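Which bonds change in the step `C[C:4]1(C)[S:8][CH:2]=[CH:1][CH:7]=[C:6]1c1ncco1>>C[C:4](C)=[C:6](c1ncco1)/[CH:7]=[CH:1]\[CH:2]=[S:8]`, and what barrier does it have? C4 carries two methyl groups and is bonded to S8 and C6. C6 carries an oxazole ring, attached through the ring carbon that lies between its nitrogen and oxygen, and it is joined to C7 by a double bond. C2, the other neighbour of S8, bears one hydrogen, as do C1 and C7. The step drawn here, read from left to right, is a six-electron ring opening of a 2H-thiopyran, in which the bond from sulfur to the saturated ring carbon breaks, to an open-chain thiocarbonyl compound with a cis middle double bond. The reactant's ring has six atoms: S8, C2, C1, C7, C6 and C4, with its two double bonds at C2-C1 and C6-C7. S8-C4 breaks, and the ring opens to a chain. S8-C2 rises to a double bond, which leaves S8 as a terminal atom bonded to C2 alone. C1-C2 drops to a single bond and C7-C1 rises to a double bond. C6-C7 drops to a single bond, and C4-C6 rises to a double bond, which makes C4, with its two methyl groups, an alkene carbon at the far end of the chain. Counted from the reactant at its lowest located minimum: electronic energies, gas phase, geometries from B3LYP-D3(BJ)/def2-SVP throughout. The barrier of this step: 23.8 kcal/mol at B3LYP-D3(BJ)/def2-SVP; 24.1 kcal/mol at B3LYP-D3(BJ)/def2-TZVP; the move, +0.3 kcal/mol. Over 290 steps of the class, computed alike, that change has a median of +0.3 kcal/mol; its middle eight tenths run from +0.1 kcal/mol to +0.7 kcal/mol: this step lies inside that span. Little comes from the class's median move, +0.3 kcal/mol, so look to the allowance; take what B3LYP-D3(BJ)/def2-SVP gives for the barrier of a next step computed alike, add the class's median, and the result estimates the B3LYP-D3(BJ)/def2-TZVP barrier within an allowance of 0.4 kcal/mol: the sum lay that near in eight of ten or more of the steps counted. If nothing is added, this step's barrier at B3LYP-D3(BJ)/def2-SVP is 0.3 kcal/mol off the one at B3LYP-D3(BJ)/def2-TZVP; the class's median added gives a sum of 24.1 kcal/mol, 0.0 kcal/mol away: within the allowance. The 290 steps counted include this step.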